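Start with what the drawings fix, and nothing else. The partner `CCC/[C:2](C)=[S+:5]/[O-:7]` is common to both reactions: its C2 carries a methyl and a propyl group and is double-bonded to S5, and S5 bears O7. The alkyne `C[C:4]#[C:1]CC` has an ethyl group on C1 and a methyl group on C4. The alkyne `C[C:4]#[C:1]c1ncco1` keeps the methyl group on C4 and has an oxazol-2-yl ring on C1. Which bonds must form? Two: C2-C1 and O7-C4. They close a five-membered ring of C2, S5, O7, C4 and C1, as in `CCC/[C:2](C)=[S+:5]/[O-:7].C[C:4]#[C:1]c1ncco1>>CCC[C@:2]1(C)[S:5][O:7][C:4](C)=[C:1]1c1ncco1`. The one group that differs therefore stands directly on C1, an atom that gains a bond.

What should such a change do? The forecaster reasoned that two alkyl groups would make the ethyl alkyne a poor acceptor for the oxygen end of the dipole. The forecaster argued that the oxazol-2-yl ring would lower the empty orbital of the triple bond and polarize it toward attack at C4. It reasoned that the ring should also spread the negative character developing at C1. It concluded that the oxazol-2-yl alkyne would have the lower barrier by a noticeable margin.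

Energies are given in electronic energy at ωB97M-V/def2-TZVP//B3LYP-D3(BJ)/def2-SVP in the gas phase, unless something else is named, and a barrier is counted from the complex of the two partners. On the direction of the effect, the blind forecast that the oxazol-2-yl member would have the lower barrier holds: the barrier in electronic energy above the complex of the two partners at ωB97M-V/def2-TZVP//B3LYP-D3(BJ)/def2-SVP in the gas phase for the ethyl member, 30.6 kcal/mol, is higher than that for the oxazol-2-yl member, 28.1 kcal/mol. The blind forecast of 3.0 kcal/mol for the gap by which the oxazol-2-yl member would lie below the other, both barriers taken in electronic energy above the complex of the two partners at ωB97M-V/def2-TZVP//B3LYP-D3(BJ)/def2-SVP in the gas phase, came out 0.5 kcal/mol too large, which counts as a hit. In the calculation, the barrier in electronic energy above the complex of the two partners at ωB97M-V/def2-TZVP//B3LYP-D3(BJ)/def2-SVP in the gas phase of the oxazol-2-yl member lies 2.5 kcal/mol below that of the ethyl member.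

A barrier alone says nothing about the geometry, and that has to be asked separately. The group stands on C1. The bond to ask about next is C2-C1. C2-C1 at the transition state of the oxazol-2-yl member, 2.37 Å, is longer than that bond at the transition state of the ethyl member, 2.24 Å. What of O7-C4, the other forming bond? O7-C4 at the transition state of the oxazol-2-yl member, 2.00 Å, is shorter than that bond at the transition state of the ethyl member, 2.17 Å.

How far has the bond change as a whole come in each member? Bond orders are Wiberg bond orders in the IAO basis, at B3LYP-D3(BJ)/def2-SVP. On that measure, the two members are about the same in the mean share of their change in bond order that the two forming bonds have made and the synchronicity, all at the transition state. Where on the path do the saddle points stand? The transition state is early in both members.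

Where does each step end? The reaction energy in electronic energy between the minima at the two ends of the path at ωB97M-V/def2-TZVP//B3LYP-D3(BJ)/def2-SVP in the gas phase for the oxazol-2-yl member, -45.7 kcal/mol, is lower than that for the ethyl member, -38.1 kcal/mol.

Does the picture depend on the method? The ethyl member also comes to a barrier for the ethyl member of 23.5 kcal/mol in electronic energy above the complex of the two partners at B3LYP-D3(BJ)/def2-SVP in the gas phase. Beside it, the oxazol-2-yl member has a barrier for the oxazol-2-yl member of 21.8 kcal/mol in electronic energy above the complex of the two partners at B3LYP-D3(BJ)/def2-SVP in the gas phase.

Does the C2-C1 distance at the transition state go along with the barrier here?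

In this pair the lower barrier in electronic energy above the complex of the two partners at ωB97M-V/def2-TZVP//B3LYP-D3(BJ)/def2-SVP in the gas phase goes with the longer C2-C1 distance at the transition state.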